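`O=[C:9]=[CH:4]C(F)(F)F.FC(F)(F)c1cccc([CH:2]=[O:6])c1>>O=[C:9]1[C@H:4](C(F)(F)F)[C@@H:2](c2cccc(C(F)(F)F)c2)[O:6]1`

`O=[C:9]=[CH:4]F.FC(F)(F)c1cccc([CH:2]=[O:6])c1>>O=[C:9]1[C@@H:4](F)[C@H:2](c2cccc(C(F)(F)F)c2)[O:6]1`

Read from left to right, both reactions drawn here are of one class: each is a [2+2] cycloaddition of a ketene with a carbonyl compound to a beta-lactone.

Both members share one aldehyde, `[O:6]=[CH:2]c1cccc(C(F)(F)F)c1`: a benzene ring that carries the aldehyde group, made up of C2 and its oxygen O6, and a trifluoromethyl group in the meta position. Both members also share the frame of the ketene. Its carbonyl carbon C9 is doubly bonded to C4, and C4 bears one hydrogen and one substituent. In each reaction, two bonds form. C4-C2 joins the ketene carbon C4 to the aldehyde carbon, and C9-O6 joins the ketene carbon C9 to the aldehyde oxygen. No bond breaks. C4-C9 drops to a single bond, and C2-O6 drops to a single bond.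

The one group that is changed is the substituent on C4. The trifluoromethyl member has a trifluoromethyl group there, and the fluoro member has a fluorine atom. In each member this group sits directly on a reacting atom, one that gains a bond to the aldehyde carbon. The trifluoromethyl group on the benzene ring belongs to the unchanged aldehyde and lies further off, on the ring and away from the reacting atoms.

Each product is a beta-lactone, with a four-membered ring. Its ring runs from C9 through C4, C2 and O6 back to C9. C4 carries the changed group, and C2 carries the substituted benzene ring.

Gaps of 1.0 kcal/mol or less are left uncalled; either member's barrier starts from the separated molecules; every barrier below is an electronic energy at B3LYP-D3(BJ)/def2-SVP; the geometries come from the gas phase for both media.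

The barriers in the gas phase are 16.9 kcal/mol for the trifluoromethyl member and 5.7 kcal/mol for the fluoro member: the two lie 11.2 kcal/mol apart, and the fluoro member has the lower barrier.

In a conductor-like polarizable continuum model of toluene the calculation gives 15.5 kcal/mol for the trifluoromethyl member and 5.3 kcal/mol for the fluoro member; the fluoro member's is the lower by 10.2 kcal/mol.

With the change of medium the trifluoromethyl member's barrier moves by -1.4 kcal/mol and the fluoro member's by -0.4 kcal/mol; taken as the fluoro member's barrier less the trifluoromethyl member's, the gap is -11.2 kcal/mol in the gas phase and -10.2 kcal/mol in the conductor-like model of toluene, a move of 1.0 kcal/mol.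

Among 458 counted pairs that 356 reactions of the class form, a gap moves by 0.3 kcal/mol in the median where a barrier moves by 0.5 kcal/mol (sizes alone), and by 0.7 kcal/mol or less in eight pairs of ten; the order that is called in the gas phase, in 335 pairs, stands in the conductor-like model of toluene in 318, is turned round in none and is too close to call in 17; this pair is one of those counted.

When a further pair of the class is taken up, the gap in the gas phase stands for the gap in the conductor-like model of toluene, give or take 0.7 kcal/mol in eight cases of ten; a single barrier moves further, though by less than twice as much: 0.5 kcal/mol in the median against 0.3 kcal/mol; these numbers leave aside how near the continuum model comes to the truth.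

This pair's own move of the gap, 1.0 kcal/mol, lies beyond the 0.7 kcal/mol of eight in ten; and the order stands: the lower barrier is the fluoro member's in the gas phase and in the conductor-like model of toluene.

How often such an estimate holds was counted on some computed cases of the class; for further cases it may hold less often.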